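Start with what you can read off the drawings. Here is the first reaction: `c1ccc([C:6]#[N+:7][CH2-:4])cc1.C/[CH:1]=[CH:5]\CC#N>>C[C@@H:1]1[CH2:4][N:7]=[C:6](c2ccccc2)[C@@H:5]1CC#N`. Here is the second: `c1ccc([C:6]#[N+:7][CH2-:4])cc1.C/[CH:1]=[CH:5]\OC(F)(F)F>>C[C@@H:1]1[CH2:4][N:7]=[C:6](c2ccccc2)[C@@H:5]1OC(F)(F)F`. Both use the same nitrile ylide, `[CH2-:4][N+:7]#[C:6]c1ccccc1`, with a phenyl group on C6, the nitrogen N7 next to it and a methylene end at C4. What sits on the alkene? C1 carries a methyl group in both reactions, and C5 carries the group that varies. In the cyanomethyl member a methylene stands between C5 and the cyano group, while in the trifluoromethoxy member an oxygen sits directly on C5 and bears the trifluoromethyl group. Which bonds must form? Two bonds form, C6-C5 and C4-C1. The product holds a five-membered ring. The change therefore sits on an atom that gains a bond.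

What would you expect from the drawings alone? The forecaster reasoned that the ylide would push electrons from its filled orbital into the empty orbital of the alkene. The forecaster assumed that an electron-poor alkene would meet the ylide with a lower barrier. The remote cyano group should pull only mildly, leaving an alkene close to a plain dialkyl one. The forecaster argued that the oxygen would still push density onto C1 and raise the empty orbital of the alkene. C4 would have to bond to that same carbon, and the key orbital interaction should weaken. The forecaster concluded that the trifluoromethoxy member would have the higher barrier, and it thought the size of the gap could be estimated as well.

Unless something else is named, barriers are counted from the separated molecules and given in electronic energy, in the gas phase, at ωB97M-V/def2-TZVP//B3LYP-D3(BJ)/def2-SVP. On the ranking of the two members, the blind forecast that the cyanomethyl member would have the lower barrier holds: the barrier in electronic energy above the separated molecules at ωB97M-V/def2-TZVP//B3LYP-D3(BJ)/def2-SVP in the gas phase for the cyanomethyl member, 5.4 kcal/mol, is lower than that for the trifluoromethoxy member, 7.7 kcal/mol. The blind forecast of 2.5 kcal/mol for the gap by which the cyanomethyl member would lie below the other, both barriers taken in electronic energy above the separated molecules at ωB97M-V/def2-TZVP//B3LYP-D3(BJ)/def2-SVP in the gas phase, came out 0.2 kcal/mol too large, which counts as a hit. From one member to the other, the barrier in electronic energy above the separated molecules at ωB97M-V/def2-TZVP//B3LYP-D3(BJ)/def2-SVP in the gas phase of the trifluoromethoxy member lies 2.3 kcal/mol above that of the cyanomethyl member.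

What do you find at each transition state? Bond orders are Wiberg bond orders in the IAO basis and charges are IAO charges, at B3LYP-D3(BJ)/def2-SVP. The varied group stands on C5. The bond to ask about next is C6-C5, and beside it C4-C1. At the transition state of the cyanomethyl member, C4-C1 and C6-C5 are about equally far along, and C4-C1 and C6-C5 are about equally far along at the transition state of the trifluoromethoxy member. As for the place on the path, the transition state is early in both members. How do the two members compare in bond progress and in charge? The two members are about the same in the mean share of their change in bond order that the two forming bonds have made, the charge on C6 and the charge on C4, all at the transition state.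

What differs, then? Look at C5 itself: the charge on C5 at the transition state of the cyanomethyl member, -0.17 e, is more negative than that at the transition state of the trifluoromethoxy member, 0.00 e. How evenly do the two forming bonds change? Here the synchronicity at the transition state of the trifluoromethoxy member, 1.00, is larger than that at the transition state of the cyanomethyl member, 0.94. Where does the step end? The reaction energy in electronic energy between the separate, relaxed molecules of the two sides at ωB97M-V/def2-TZVP//B3LYP-D3(BJ)/def2-SVP in the gas phase for the trifluoromethoxy member, -76.4 kcal/mol, is higher than that for the cyanomethyl member, -77.9 kcal/mol.

For a last look, take the two barriers at the level of the geometries: the barrier in electronic energy above the separated molecules at B3LYP-D3(BJ)/def2-SVP in the gas phase for the trifluoromethoxy member, 4.0 kcal/mol, is higher than that for the cyanomethyl member, 1.6 kcal/mol.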